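A: Start with the ethyl member, `CC[C:3]1=[C:5](F)[C:10](=[O:8])[C:7](=[O:2])[O:1]1`, and the 4-(methoxycarbonyl)phenyl member, `COC(=O)c1ccc([C:3]2=[C:5](F)[C:10](=[O:8])[C:7](=[O:2])[O:1]2)cc1`. Each is a five-membered ring.

B: What sits on the ring atoms?

A: Fluorine on C5, a carbonyl oxygen O8 on C10, a carbonyl oxygen O2 on C7, and O1 as the ring oxygen between C7 and C3. C3 carries the one group that varies: an ethyl group in one member, a phenyl ring bearing an ester group in the other.

B: And the reaction?

A: For the ethyl member it is drawn as `CC[C:3]1=[C:5](F)[C:10](=[O:8])[C:7](=[O:2])[O:1]1>>CC[C:3]([C:5](F)=[C:10]=[O:8])=[O:1].[C-:7]#[O+:2]`. O1-C7 breaks and C7-C10 breaks, and C7 leaves with O2 as carbon monoxide. The other member loses the same two bonds.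

B: Where does the varied group stand relative to those bonds?

A: C3 itself neither gains nor loses a bond as drawn. It is bonded to O1, an atom that loses a bond, which places the group next to O1-C7. C7-C10 has neither end on an atom bonded to C3.

B: Then two questions are open. What does the change do to the barrier, and what does it do to the two bonds at the transition state?

A: The barrier comes first. Energies are given in electronic energy at ωB97M-V/def2-TZVP//B3LYP-D3(BJ)/def2-SVP in the gas phase, unless something else is named, and a barrier is counted from the reactant at its lowest located minimum. On passing between the two groups, going from the ethyl member to the 4-(methoxycarbonyl)phenyl member raises the barrier in electronic energy above the reactant at its lowest located minimum at ωB97M-V/def2-TZVP//B3LYP-D3(BJ)/def2-SVP in the gas phase by 2.1 kcal/mol, from 31.1 kcal/mol to 33.2 kcal/mol.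

B: Now the transition states. O1-C7 is the bond next to the change, so how far has it come in each member? Then C7-C10, and what charges sit on O1, C7 and C10?

A: The bond orders are of Wiberg's kind, in the IAO basis and the charges are IAO charges, at B3LYP-D3(BJ)/def2-SVP. For these bonds and atoms, the two members are about the same in the share of its change in bond order that O1-C7 has made, the share of its change in bond order that C7-C10 has made, the charge on O1, the charge on C7 and the charge on C10, all at the transition state.

B: Where on the path does each saddle point stand?

A: Between the ring and the separated products, the transition state is late in both members.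

B: And where does the step end, once the carbon monoxide has gone?

A: With the open chain and carbon monoxide apart, the reaction energy in electronic energy between the separate, relaxed molecules of the two sides at ωB97M-V/def2-TZVP//B3LYP-D3(BJ)/def2-SVP in the gas phase for the 4-(methoxycarbonyl)phenyl member, 23.4 kcal/mol, is higher than that for the ethyl member, 21.1 kcal/mol.

B: One more look at the two barriers, this time from the method of the geometries.

A: There, the barrier in electronic energy above the reactant at its lowest located minimum at B3LYP-D3(BJ)/def2-SVP in the gas phase for the 4-(methoxycarbonyl)phenyl member, 35.9 kcal/mol, is higher than that for the ethyl member, 31.8 kcal/mol.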